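The question is how high the barrier stands, how long the two forming bonds are at the transition state and what that transition state looks like for the step `C[C:9]#[N+:6][CH2-:7].C[C:4]#[C:5]CC#N>>C[C:9]1=[N:6][CH2:7][C:4](C)=[C:5]1CC#N`.

On seeing the structures the forecaster thought that the negatively charged methylene carbon C7 would be the most electron-rich site in play. As drawn, from left to right, this step is a 1,3-dipolar cycloaddition of a nitrile ylide to an alkyne. Partner A is `[CH2-:7][N+:6]#[C:9]C`, which bears N6, C7 and C9, and partner B is `C[C:4]#[C:5]CC#N`, which bears C4 and C5. In partner A, a methyl group sits on C9, C9 is triply bonded to N6, and N6 is bonded to C7. In partner B, a methyl group sits on C4, the cyanomethyl group sits on C5, and C4 and C5 share the triple bond. C9-C5 and C7-C4 are the two bonds that form. C5-C4 is drawn as a triple bond in partner B and as a double bond in the product, and C9-N6 likewise drops from a triple bond in partner A to a double bond. The drawn product has a five-membered ring.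

The forecaster reasoned that a strongly nucleophilic dipole would attack through its methylene end. It expected C7-C4 to be clearly the shorter of the two forming bonds at the transition state. C9-C5 should remain the longer one. The forecaster judged partner B to be only mildly activated. It reasoned that the cyanomethyl group on C5 would withdraw through induction alone and that the methyl group on C4 would donate mildly. It concluded that the climb would exceed that of an activated alkyne but that the reactivity of the dipole would hold it in check. The forecaster also reasoned that a strongly exothermic step should have an early transition state, with both forming bonds still well beyond their final lengths.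

In the calculation the saddle point has a single imaginary frequency of 336i cm-1. Start with the methylene end of the dipole. The optimised structure has a C7-C4 distance of 2.48 Å at the transition state; the forecast of 2.25 Å for C7-C4 turned out 0.23 Å too short. At the opposite end of the dipole the calculation has a C9-C5 distance of 2.46 Å; the forecast of 2.60 Å for C9-C5 turned out 0.14 Å too long, which counts as a hit. For comparison, the finished ring has a C9-C5 distance of 1.49 Å at the product end of the path and a C7-C4 distance of 1.51 Å. Of the stretching of the two forming bonds in the imaginary mode, C7-C4 makes up 67%.

How far have the bonds come at the saddle point? The bond orders are of Wiberg's kind, in the IAO basis and the charges are IAO charges, at B3LYP-D3(BJ)/def2-SVP. The two new contacts show a bond order of 0.20 for C9-C5 at the transition state and a bond order of 0.21 for C7-C4. Within the old frameworks the alkyne carbons show a bond order of 2.57 for C5-C4 and the methylene end of the dipole shows a bond order of 1.46 for C7-N6. C9-C5 has made 19% of its change in bond order, and C7-C4 has made 20% of its change in bond order. The two forming bonds have made 20% of their change in bond order on average. The pair shows a synchronicity of 0.96 at the transition state, and along the path the bonds change in one stage. C7-C4 and C9-C5 are about equally far along at the transition state. The blind forecast that the transition state would be early holds: this is an early transition state.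

Energies come next, and the level is ωB97M-V/def2-TZVP//B3LYP-D3(BJ)/def2-SVP in the gas phase, the energies are given in electronic energy and a barrier is counted from the complex of the two partners, unless something else is named. Where do the frontier orbitals of the two partners lie? Partner A has the HOMO of partner A at -5.3 eV at B3LYP-D3(BJ)/def2-SVP and the LUMO of partner A at -0.1 eV at B3LYP-D3(BJ)/def2-SVP. Partner B has the HOMO of partner B at -7.5 eV at B3LYP-D3(BJ)/def2-SVP and the LUMO of partner B at 0.3 eV at B3LYP-D3(BJ)/def2-SVP. The gap from the HOMO of partner A to the LUMO of partner B at B3LYP-D3(BJ)/def2-SVP, 5.7 eV, is smaller than the gap from the HOMO of partner B to the LUMO of partner A at B3LYP-D3(BJ)/def2-SVP, 7.4 eV. How much charge has passed between the partners at the saddle point? Partner A has given up 0.13 e of charge at the transition state, and partner B has taken up 0.13 e of charge at the transition state.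

What does it cost to bring each partner into its saddle-point shape? The electronic distortion energy of partner A at B3LYP-D3(BJ)/def2-SVP in the gas phase, 9.8 kcal/mol, and that of partner B, 9.5 kcal/mol, are about the same. Against that cost stands an electronic interaction energy of -14.8 kcal/mol between the two distorted partners at the transition state at B3LYP-D3(BJ)/def2-SVP in the gas phase. Across the whole step the calculation has a reaction energy of -92.3 kcal/mol in electronic energy between the minima at the two ends of the path at ωB97M-V/def2-TZVP//B3LYP-D3(BJ)/def2-SVP in the gas phase.

That leaves the height of the climb itself. The barrier in electronic energy above the complex of the two partners in the gas phase, always with the saddle point and the minima on both sides as optimised at B3LYP-D3(BJ)/def2-SVP, comes to 11.4 kcal/mol at B3LYP-D3(BJ)/def2-SVP, 10.4 kcal/mol at B3LYP-D3(BJ)/6-31G(d), 12.2 kcal/mol at M06-2X/6-311+G(d,p), 13.6 kcal/mol at ωB97X-D/6-311+G(d,p) and 12.7 kcal/mol at ωB97M-V/def2-TZVP. The blind forecast of 12.0 kcal/mol for the barrier in electronic energy above the complex of the two partners at ωB97M-V/def2-TZVP//B3LYP-D3(BJ)/def2-SVP in the gas phase turned out 0.7 kcal/mol too low, which counts as a hit.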